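`CCOC(=O)/[CH:1]=[CH:4]/[O:7][CH2:2][C:5]#[CH:8]>>CCOC(=O)[C@H:1]([CH:8]=[C:5]=[CH2:2])[CH:4]=[O:7]`

`c1ccc(/[CH:1]=[CH:4]/[O:7][CH2:2][C:5]#[CH:8])nc1>>c1ccc([C@@H:1]([CH:8]=[C:5]=[CH2:2])[CH:4]=[O:7])nc1`

One class holds both reactions shown: taken from left to right as drawn, either one is a propargyl Claisen-type [3,3]-sigmatropic rearrangement to an allene.

Same in both, the ethoxycarbonyl member and the 2-pyridyl member: the labelled chain C1, C4, O7, C2, C5, C8, and the same bond changes along it. Left-hand side, each time one ether: C1-C4 is a double bond, O7 joins C4 to the methylene carbon C2, and C2 carries the terminal alkyne C5-C8. Right-hand side, each time one molecule holding an aldehyde and an allene: C4 is the aldehyde carbon, and C1 now bears C4 and the allene chain C8, C5, C2, with C2 as the methylene end. New on the right: the C1-C8 bond, which forms. Gone: the O7-C2 bond, which breaks. C4-O7 rises to a double bond, C2-C5 rises to a double bond, C1-C4 drops to a single bond, and C5-C8 goes from triple to double. The one changed group is the substituent on C1: ethoxycarbonyl, bound through its carbonyl carbon, in the ethoxycarbonyl member; 2-pyridyl, bound through the ring carbon next to nitrogen, in the 2-pyridyl member. On both sides it sits directly on C1, an atom whose bonds change.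

The structures of reactants and products were optimised once, at B3LYP-D3(BJ)/def2-SVP, and their harmonic frequencies come from that level too; lower means more negative or less positive, and a lower member is named only where the two differ by more than 1.0 kcal/mol; either member's reaction energy is a difference between the reactant and the product, each at its lowest located minimum: right-hand side less left-hand side; the level B3LYP-D3(BJ)/def2-SVP and the gas phase are common to the four reaction energies; each free energy is that of ideal gases at 1 atm and 298.15 K. The ethoxycarbonyl member has a reaction energy of -15.9 kcal/mol in electronic energy, the 2-pyridyl member one of -18.5 kcal/mol, so that the 2-pyridyl member lies 2.6 kcal/mol lower. In free energy the ethoxycarbonyl member shows a reaction energy of -18.2 kcal/mol, the 2-pyridyl member one of -20.3 kcal/mol; the two differ by 2.1 kcal/mol, with the 2-pyridyl member the lower. Run the 2-pyridyl member's reaction forwards and the ethoxycarbonyl member's backwards, on paper: the energy of that exchange is the 2-pyridyl member's reaction energy less the ethoxycarbonyl member's. The step from electronic energy to free energy changes the reaction energy of the ethoxycarbonyl member by -2.3 kcal/mol and that of the 2-pyridyl member by -1.8 kcal/mol; with its sign, the difference is -2.6 kcal/mol before and -2.1 kcal/mol after the change, 0.5 kcal/mol apart. Within the class (79 counted pairs from 54 reactions), a reaction energy shifts by 1.2 kcal/mol in the median, a difference by 0.9 kcal/mol (sizes only); eight in ten differences change by 1.5 kcal/mol at most; a lower member is named in electronic energy in 69 pairs; in free energy that member stays lower in 67, gives way in none, and the call is too close in 2; that count includes this pair. In the case of one more pair from this class, the difference in free energy can be put equal to the one in electronic energy, a rule that is off by 1.5 kcal/mol or less eight times out of ten; the ranking is kept in 67 of 69 ranked pairs; single reaction energies are shifted more, but less than twice as much: 1.2 kcal/mol against 0.9 kcal/mol in the median; the counts compare one setting with the other and give no verdict on the harmonic treatment. In this pair the difference changes by 0.5 kcal/mol, within the rule's 1.5 kcal/mol; and the 2-pyridyl member keeps the lower reaction energy from electronic energy to free energy.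

How often such an estimate holds was counted on some computed cases of the class; for further cases it may hold less often.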